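`C/[N:8]=[C:1](\c1ccc(C2CC2)cc1)[N:6]=[N+:9]=[N-:5]`

A: N8-N5 is the one bond to be made, and none has to be broken, in `C/[N:8]=[C:1](\c1ccc(C2CC2)cc1)[N:6]=[N+:9]=[N-:5]>>C[n:8]1[c:1](-c2ccc(C3CC3)cc2)[n:6][n:9][n:5]1`.

B: And the remaining bonds around those atoms?

A: C1-N6, N8-C1, N6-N9 and N9-N5 stand on both sides of the arrow and change their order.

B: Walk me through the reactant. What sits where?

A: C1 is the central carbon. It carries the aryl ring, which bears a cyclopropyl group at the para position, and it is double-bonded to N8, which carries the methyl group. Its third neighbour is N6, the inner nitrogen of the azide chain. That chain runs N6, N9, N5, with the positive formal charge on N9 and the negative one on N5.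

B: So N5, the terminal atom of the chain, ends up bonded to N8?

A: Yes. The new bond joins the two ends of the chain N8, C1, N6, N9, N5, so a ring closes.

B: What does the drawn product look like?

A: The product holds a five-membered ring of four nitrogens and one carbon. The methyl group stays on its nitrogen, the aryl group stays on the ring carbon, and the drawing carries no formal charges. As drawn, from left to right, this step is an azide-tetrazole ring closure.

B: What do the energies and bond orders refer to?

A: What follows is electronic energy at B3LYP-D3(BJ)/def2-SVP in the gas phase wherever nothing else is named, with each barrier counted from the minimum at the reactant end of the path. The bond orders are of Wiberg's kind, in the IAO basis.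

B: Take N8 and N5. How far apart do they stand, and at what energy?

A: 1% into the stretch of the path in which the bonds change, the electronic energy at B3LYP-D3(BJ)/def2-SVP in the gas phase stands at 9.7 kcal/mol above the minimum at the reactant end of the path; N8-N5 is 2.53 Å long (bond order 0.11).

B: Where does the transition state lie?

A: The transition state lies at 32% of the stretch of the path in which the bonds change. Judged by how far the bond changes have come, the transition state is early.

B: How high is it?

A: The calculation finds a barrier in electronic energy above the minimum at the reactant end of the path at B3LYP-D3(BJ)/def2-SVP in the gas phase that comes to 12.9 kcal/mol, with a barrier in electronic energy above the minimum at the reactant end of the path at ωB97M-V/def2-TZVP//B3LYP-D3(BJ)/def2-SVP in the gas phase that comes to 13.7 kcal/mol beside it.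

B: How many stages does the path have?

A: The path has a single stage.

B: Where along the path does N8-N5 reach the middle of its change?

A: N8-N5 is half changed at 58% of the stretch of the path in which the bonds change.

B: Further along, how long is N8-N5, and what is the energy there?

A: 95% into the stretch of the path in which the bonds change, the electronic energy at B3LYP-D3(BJ)/def2-SVP in the gas phase stands at 11.3 kcal/mol below the minimum at the reactant end of the path; N8-N5 is 1.46 Å long (bond order 1.10). The point at 95% of that stretch is not the path's end: its energy stands 7.0 kcal/mol above the minimum at the product end of the path. The step comes with a reaction energy of -18.3 kcal/mol in electronic energy between the minima at the two ends of the path at B3LYP-D3(BJ)/def2-SVP in the gas phase.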